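Bonds to make and break, labels as drawn: `[N-:1]=[N+:8]=[O:4].COC[CH:2]=[CH2:7]>>COC[C@@H:2]1[O:4][N:8]=[N:1][CH2:7]1`. As drawn, from left to right, this step is a 1,3-dipolar cycloaddition of nitrous oxide to an alkene. Two bonds form, O4-C2 and N1-C7, and none breaks as drawn. Nitrous oxide, `[N-:1]=[N+:8]=[O:4]`, is a chain of three atoms, N1, N8 and O4, with a formal positive charge on the middle atom N8 and a formal negative charge on N1. The alkene `[CH2:7]=[CH:2]COC` has its double bond between C2 and C7: C7 is a methylene end, and C2 carries one hydrogen and a methoxymethyl group. O4-N8 and C2-C7 each drop to a single bond. The product `COC[C@H:2]1[CH2:7][N:1]=[N:8][O:4]1` is a five-membered ring of C2, O4, N8, N1 and C7 with no formal charges, and C2 is a stereocentre in it. The barriers told here are electronic energies, all at B3LYP-D3(BJ)/def2-SVP; a solvent model enters by single points alone, on the geometries optimised in the gas phase; barriers are heights above the separated molecules. This step has a barrier of 23.4 kcal/mol in a conductor-like polarizable continuum model of acetonitrile and one of 21.8 kcal/mol in the SMD (solvation model based on density) continuum model of acetonitrile: the change of model shifts the barrier by -1.6 kcal/mol. With 284 steps of this class counted, the same change of model shifts the barrier by -1.5 kcal/mol in the median, and by -1.9 kcal/mol to -1.2 kcal/mol in eight of ten; this step, itself counted, lies within that span. For a further step that belongs to this class, to get the barrier in the SMD model of acetonitrile, take 1.5 kcal/mol off the one in the conductor-like model of acetonitrile; the margin that goes with the estimate is 0.4 kcal/mol, the farthest that the span runs from its median; the margin is as wide as the shift scatters in the class and says nothing of a model's accuracy. On the present step 23.4 kcal/mol less 1.5 kcal/mol comes out at 21.9 kcal/mol; the calculation in the SMD model of acetonitrile gives 21.8 kcal/mol, a distance of 0.1 kcal/mol, inside the margin; had nothing been taken off, 1.6 kcal/mol would lie between the two.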